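Which bonds between the labelled atoms have to be made, and which broken, as you read this step from left to right: `[N-:1]=[N+:2]=[O:7].C[C:5](C)=[CH:3]C1CCCC1>>C[C:5]1(C)[N:1]=[N:2][O:7][C@@H:3]1C1CCCC1`? The step drawn here, read from left to right, is a 1,3-dipolar cycloaddition of nitrous oxide to an alkene. Look at the left side, where you have two separate molecules. One of them is `[N-:1]=[N+:2]=[O:7]`, a chain of three atoms, N1, N2 and O7, with a formal negative charge on the end atom N1 and a formal positive charge on the middle atom N2. The other is the alkene `C[C:5](C)=[CH:3]C1CCCC1`, whose double bond is C3-C5. What sits on that double bond? C5 carries two methyl groups, and C3 carries a hydrogen and a cyclopentyl ring. On the right stands one molecule, `C[C:5]1(C)[N:1]=[N:2][O:7][C@@H:3]1C1CCCC1`. Which bonds are new? O7-C3 forms, joining the oxygen end of the chain to the carbon with the cyclopentyl ring, and N1-C5 forms, joining the nitrogen end to the carbon with the two methyl groups. These two new bonds close a ring of five atoms: C3, C5, N1, N2 and O7. And what is lost? No pair of bonded atoms comes apart. O7-N2 drops to a single bond, and C3-C5 drops to a single bond. The formal charges on N1 and N2 are gone on the right. The product is drawn with one specified configuration at C3. The level is B3LYP-D3(BJ)/def2-SVP in the gas phase, for geometries and harmonic frequencies too; for both reaction energies the reactant side's energy is taken off the product side's: a difference between the separate, relaxed molecules of the two sides; throughout this class two molecules become one; 298.15 K, every species an ideal gas at 1 atm. The electronic reaction energy of this step, -10.0 kcal/mol, becomes 7.2 kcal/mol in free energy: the correction amounts to +17.2 kcal/mol. Two molecules end as one, so free motion has turned into vibration: the entropy term alone comes to +15.2 kcal/mol; the remaining +2.0 kcal/mol of the correction comes from zero-point energy and thermal enthalpy. Leaving the class aside and counting all 22,021 computed steps in which two molecules become one, none larger than 28 non-hydrogen atoms, the median correction is +18.1 kcal/mol, four in five from +16.1 kcal/mol to +19.7 kcal/mol; for a step whose class is not counted, that gives: electronic reaction energy plus 18.1 kcal/mol, margin 2.0 kcal/mol. That count is mostly of cycloadditions, though, and a whole class of any kind can lie outside its margin, often at about 15 kcal/mol. Within the class, over 152 counted steps, the correction has its median at +14.3 kcal/mol; +13.6 kcal/mol to +15.3 kcal/mol holds four of five; the step told here stands over that range. With the class known, add 14.3 kcal/mol to a further step's electronic reaction energy to get the one in free energy, with a margin of 1.0 kcal/mol, as far as that range reaches from the median; the margins told here describe the correction's spread, not the reaction energy's accuracy. Worked on this step, the rule by the count of molecules gives 8.1 kcal/mol; computed: 7.2 kcal/mol; 0.9 kcal/mol apart, inside the count's margin of 2.0 kcal/mol. By the class's rule the estimate is -10.0 kcal/mol plus 14.3 kcal/mol, or 4.3 kcal/mol: a gap of 2.9 kcal/mol to the computed 7.2 kcal/mol, outside that rule's margin of 1.0 kcal/mol; on this step the rule by the count of molecules is the closer of the two.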